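`N[C@@H:3]([CH:2]=O)[C@@H:5](O)[CH:7]=O>>N/[CH:3]=[CH:5]/O.O=[CH:7][CH:2]=O` and `[H]/N=[C:11](N)\[C:10]([OH:8])=[CH:1]/O>>[H]/N=[C:11](/N)[CH:1](O)/[C-:10]=[O+:8]\[H]` are two computed reactions that share no molecule. Do their two barriers keep their order and their distance from each other on the way from electronic energy to free energy?

The first reaction starts from `N[C@@H:3]([CH:2]=O)[C@@H:5](O)[CH:7]=O`, a chain of four carbon atoms. Its ends, C2 and C7, are aldehyde carbons, each with a double bond to an oxygen atom and one hydrogen. The two inner atoms are stereocentres: C3 bears an amino group and C5 a hydroxyl group. C3 is joined to C2 and to C5, and C5 is joined to C7. C3-C2 breaks and C5-C7 breaks, which detaches each aldehyde group from its inner carbon. C7-C2 forms and links the two aldehyde carbons directly. C5-C3 rises to a double bond. At the transition state the reacting atoms C2, C3, C5 and C7 form a ring of four atoms. Two products leave this ring. One is `N/[CH:3]=[CH:5]/O`, an alkene with the amino group on C3 and the hydroxyl group on C5. The other is `O=[CH:7][CH:2]=O`, in which two aldehyde groups are bonded carbon to carbon. New at the end are a carbon-carbon double bond and a separate dialdehyde; the two stereocentres of the start are gone.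

The second reaction starts from `[H]/N=[C:11](N)\[C:10]([OH:8])=[CH:1]/O`. C11 is the carbon of an amidine group: it has a double bond to a nitrogen that carries one hydrogen and a single bond to an amino group. Its third bond goes to C10. C10 bears the hydroxyl oxygen O8 and is double-bonded to C1, which carries a hydroxyl group of its own and one hydrogen. C10-C11 breaks and C11-C1 forms, and the amidine group thereby moves from one alkene carbon to the neighbouring one. C10-C1 drops to a single bond, and C10-O8 rises to a double bond. At the transition state C11, C10 and C1 form a ring of three atoms, and the changing bond to O8 lies outside it. The product is `[H]/N=[C:11](/N)[CH:1](O)/[C-:10]=[O+:8]\[H]`. In it C1 has four single bonds, to C11, to C10, to its hydroxyl oxygen and to its hydrogen. C10 keeps two neighbours, C1 and O8, and is drawn with a formal negative charge, while O8, still carrying its hydrogen, is drawn with a formal positive charge. The starting molecule is drawn with no formal charge at all.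

Read side by side, the drawings show common features. In both reactions every bond that forms or breaks runs between two carbon atoms, and both starting molecules carry an amino group and at least one hydroxyl group. The drawings also show differences. Aldehyde groups appear only in the one reaction, an amidine group only in the other. One reaction begins with a singly bonded carbon chain and ends with an alkene; the other begins with an alkene and ends with a carbon-oxygen double bond and a pair of formal charges. The rings at the two transition states count four atoms and three atoms. On the count of molecules and the part of hydrogen, the first reaction's one reactant molecule ends as two molecules, the second reaction's stays one; in neither is a hydrogen among the atoms whose bonds form or break.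

Each barrier is counted from the minimum at the reactant end of the path; all stand at ωB97M-V/def2-TZVP on geometries from B3LYP-D3(BJ)/def2-SVP in the gas phase. Temperature 298.15 K; zero-point and thermal terms from the frequencies at B3LYP-D3(BJ)/def2-SVP. From electronic energy to free energy, the first reaction's barrier in kcal/mol reads 70.9, 68.4 (zero-point energy added), 68.1 (enthalpy), 69.2 (free energy, harmonic, 1 atm), 69.0 (free energy, low modes after Grimme, 1 M). For the second reaction, in kcal/mol: 65.9 in electronic energy, 64.2 with zero-point energy, 63.6 as an enthalpy, 65.3 as a free energy (harmonic, 1 atm), 65.0 as a free energy (low modes after Grimme, 1 M).

What does zero-point energy do to each barrier? In the calculation, zero-point energy shifts the first reaction's barrier by -2.5 kcal/mol and the second reaction's by -1.7 kcal/mol; 0.8 kcal/mol lies between the two steps, and the lower one is the first reaction's. And the passage from enthalpy to free energy? Going from enthalpy to free energy (harmonic, 1 atm) moves the first reaction's barrier by +1.1 kcal/mol and the second's by +1.7 kcal/mol: about the same step in both. How do the two zero-point steps stand among other computed reactions of their own kind? Among the 1,588 computed reactions in which one molecule ends as more the zero-point step has a median of -4.2 kcal/mol and its first and last tenth at -6.1 kcal/mol and -2.3 kcal/mol: the first reaction's, -2.5 kcal/mol, lies between these two tenths. -1.7 kcal/mol is the second reaction's zero-point step; the 5,363 computed reactions in which one molecule stays one have a median of -2.2 kcal/mol, with the first tenth at -3.9 kcal/mol and the last at -0.9 kcal/mol: it lies between the two tenths. The final kind of energy refers to another standard state. A move of the standard state from 1 atm to 1 M changes neither free-energy barrier: one species goes in and one saddle point comes out in each reaction. The opening question can now be taken up: the first reaction's barrier is the higher in both: by 5.0 kcal/mol in electronic energy and by 4.0 kcal/mol in free energy (low modes after Grimme, 1 M), a gap narrower by 1.0 kcal/mol. Does the direction of the zero-point difference recur in other such pairs? The zero-point step is the lower for the reaction whose molecule ends as more, as in 66 of 100 pairs of this kind.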